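The forecaster had before it only the drawn structures, the list of bonds that change, and the level and medium for which a barrier was asked; no energy, length or bond order of the calculation was available to it. The reaction is `O[C:4]([C:7](=[O:3])[NH2:8])=[CH2:9]>>O[C:4](=[C:7]=[O:3])[CH2:9][NH2:8]`. In the reactant `[CH2:9]=[C:4](O)[C:7]([NH2:8])=[O:3]` the amino nitrogen N8 is attached to C7, the carbon that also carries O3 and is joined to C4. C4 bears the hydroxyl group and is doubly bonded to the terminal methylene carbon C9. In the product `[NH2:8][CH2:9][C:4](O)=[C:7]=[O:3]` the nitrogen sits on C9. Read off the drawings, N8-C9 forms and C7-N8 breaks. C4-C9 drops to a single bond, and C7-C4 rises to a double bond. The reacting atoms C7, C4, C9 and N8 close a ring of four atoms at the transition state.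

From this the forecaster reasoned that a shift of the amino group across three carbons would have to pass through a four-center arrangement with nitrogen bridging the two ends. It reasoned that no charge or radical center would arise to ease the passage, and that the orbital phasing would be unfavorable. The nitrogen lone pair was expected to offer little help. The forecaster argued that the stabilization of the amide would be destroyed on the way, and a costly barrier was therefore expected. The forecaster judged that the hydroxy ketene should be less stable than the amide and enol it replaces, so that the transition state should be late. For the geometry, the forecaster pictured an almost symmetric bridge, in which the breaking bond should already be long and the forming bond should be somewhat longer still.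

The geometry is the first thing to set against this account. The calculation places the saddle point at lengths of 1.88 Å for N8-C9 and 1.54 Å for C7-N8 at the transition state. For reference, the calculation gives a C7-N8 distance of 1.35 Å at the reactant end of the path, and the new bond ends at an N8-C9 distance of 1.46 Å at the product end of the path. On the conventions, bond orders are Wiberg bond orders in the IAO basis and charges are IAO charges, at B3LYP-D3(BJ)/def2-SVP. By that count, N8-C9 has covered 57% of the way to its product bond order at the transition state, while C7-N8 has covered 34% of the way to its product bond order. The calculation further finds that on average the two forming and breaking bonds stand at 46% of their change in bond order, and along the path the bonds change in one stage.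

The height of the saddle point comes next, and here barriers are counted from the minimum at the reactant end of the path; unless something else is named they are given in electronic energy, in the gas phase, at M06-2X/def2-TZVP//B3LYP-D3(BJ)/def2-SVP. The calculation yields a 76.6 kcal/mol barrier in electronic energy above the minimum at the reactant end of the path at M06-2X/def2-TZVP//B3LYP-D3(BJ)/def2-SVP in the gas phase. Across the functionals applied, the same saddle point gives a barrier in electronic energy above the minimum at the reactant end of the path in the gas phase of 74.9 kcal/mol at B3LYP-D3(BJ)/def2-SVP, 75.8 kcal/mol at ωB97M-V/def2-TZVP and 76.6 kcal/mol at M06-2X/def2-TZVP. The two ends of the path are separated by a reaction energy of 40.6 kcal/mol in electronic energy between the minima at the two ends of the path at M06-2X/def2-TZVP//B3LYP-D3(BJ)/def2-SVP in the gas phase.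

The verdicts can now be taken item by item. On the barrier, the blind forecast of 60.0 kcal/mol for the barrier in electronic energy above the minimum at the reactant end of the path at M06-2X/def2-TZVP//B3LYP-D3(BJ)/def2-SVP in the gas phase came out 16.6 kcal/mol too low. On the position of the saddle point along the path, the blind forecast that the transition state would be late does not hold: the transition state is central. On the forming bond, the blind forecast of 2.05 Å for N8-C9 at the transition state came out 0.17 Å too long. On the breaking bond, the forecast of 1.95 Å for C7-N8 came out 0.41 Å too long.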